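`CCC[C:2]#[N+:8][S-:1].C[C:7](C)=[CH2:5]`

Note to self on this nitrile sulfide step. On the three-atom side, a propyl chain sits on C2, and C2 is triple-bonded to N8. N8 stands in the middle with the formal plus charge. S1 stands at the end with the formal minus charge and carries no substituent. On the alkene side the two ends differ: C7 carries two methyl groups, and C5 is a methylene end with two hydrogens. The step as drawn: `CCC[C:2]#[N+:8][S-:1].C[C:7](C)=[CH2:5]>>CCC[C:2]1=[N:8][S:1][C:7](C)(C)[CH2:5]1`.

Now walk through what the drawing demands. The ends of the three-atom unit are C2 and S1, and the ends of the alkene are C5 and C7. The pairing in the product is specific: sulfur lands on the carbon with the two methyl groups, and the carbon with the propyl chain lands on the methylene end. Two bonds form: C2-C5 and S1-C7. No bond is lost outright, and no hydrogen moves. The two multiple bonds each give up one order as drawn: C2-N8 drops to a double bond, and C5-C7 drops to a single bond.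

The product has a five-membered ring. Walk around it: C2 to N8, N8 to S1, S1 to C7, C7 to C5, C5 back to C2. C7 now has four neighbours, namely S1, C5 and its two methyl groups, and it bears no hydrogen. C5 stays a methylene, now between two ring atoms. C2 keeps its propyl chain. The nitrogen-sulfur bond is there on both sides of the arrow, and both formal charges are gone in the product, which is drawn neutral.

How high is the barrier to this ring closure?

Energies are electronic, at B3LYP-D3(BJ)/def2-SVP; the barrier is counted from the complex of the two partners; each number in a solvent rests on single points at the gas-phase geometries and is set against the gas phase; 0.5 kcal/mol or less counts as about the same. The calculation finds a barrier of 14.5 kcal/mol in the gas phase for this step. Acetonitrile raises the barrier by 0.9 kcal/mol in the conductor-like model and raises it by 0.9 kcal/mol in SMD. Toluene raises the barrier by 0.5 kcal/mol in the conductor-like model and raises it by 0.6 kcal/mol in SMD: the first counts as about the same as in the gas phase. In the conductor-like model the barrier comes out about the same in acetonitrile and in toluene: 0.4 kcal/mol apart. By charge is meant the IAO charge. The labelled atoms are C2, N8 and S1 of the three-atom unit and C5 and C7 of the alkene; C2-C5 and S1-C7 form at them, C2-N8 drops to a double bond, and C5-C7 drops to a single bond. Signs aside, the labelled atoms bear about as much charge at the transition state as at the reactant end of the path. Take 100 steps computed alike whose labelled atoms bear about as much charge, signs aside, at the transition state: acetonitrile in the conductor-like model lowers the barrier in 48 of them, leaves it about the same in 35 and raises it in 17; this step is among the 17 with the higher barrier; in SMD acetonitrile raises this step's barrier.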